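`C1CC(CC[S@H+:2][SiH2-:1])C1>>C1CC(CC[S:2][SiH3:1])C1`

`COc1cccc(CC[S@@H+:2][SiH2-:1])c1>>COc1cccc(CC[S:2][SiH3:1])c1`

Each of the two reactions drawn here, read from left to right, is a shift of a hydrogen from sulfur to silicon in the Lewis adduct of a silylene with a single thiol molecule, the second half of the insertion into the S-H bond, computed in the gas phase.

The reacting core is common to the cyclobutyl member and the 3-methoxyphenyl member: a sulfur atom, S2, bonded to a silicon atom, Si1, to the hydrogen H2 and to a two-carbon chain. In each reactant S2 is drawn with a positive formal charge, and Si1, which also carries two hydrogens of its own, with a negative one. The bond change drawn is the same in both reactions: the S2-H2 bond breaks and the Si1-H2 bond forms, taking H2 from sulfur to the silicon atom bonded to it. Si1 and S2 are drawn bonded on both sides of the arrow, and the two chain carbons stay as they are. The members differ in one group, which sits on the second chain carbon counted from S2. It stands neither on a reacting atom nor next to one. In the cyclobutyl member this group is a saturated four-membered carbon ring, joined through one ring carbon; in the 3-methoxyphenyl member it is a benzene ring with a methoxy group meta to the chain. Each product is neutral, with S2 bearing the chain and Si1, and Si1 bearing three hydrogens, the former H2 among them.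

At 1.0 kcal/mol or less a gap counts as too close to call; no structure is optimised anew for either level: the geometries are those of B3LYP-D3(BJ)/def2-SVP; electronic energy and the gas phase apply to every barrier here; both members' barriers are counted from the reactant at its lowest located minimum.

At B3LYP-D3(BJ)/def2-SVP the barrier is 15.5 kcal/mol for the cyclobutyl member and 16.1 kcal/mol for the 3-methoxyphenyl member; the gap, 0.6 kcal/mol, is too close to call.

The barriers at ωB97M-V/def2-TZVP are 19.2 kcal/mol for the cyclobutyl member and 20.7 kcal/mol for the 3-methoxyphenyl member; between the two lies a gap of 1.5 kcal/mol, the cyclobutyl member being the lower.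

Going from B3LYP-D3(BJ)/def2-SVP to ωB97M-V/def2-TZVP, the barrier of the cyclobutyl member moves by +3.7 kcal/mol, that of the 3-methoxyphenyl member by +4.6 kcal/mol: the gap (the 3-methoxyphenyl member's barrier less the cyclobutyl member's) goes from +0.6 kcal/mol to +1.5 kcal/mol and so moves by 0.9 kcal/mol.

Taking the counted pairs of the class together, 123 pairs of 117 reactions, the sizes of the moves have these medians: 3.8 kcal/mol for a barrier, 0.5 kcal/mol for a gap; for eight of ten gaps the move is 0.9 kcal/mol or less; of the 50 pairs whose gap is called at B3LYP-D3(BJ)/def2-SVP, the order at ωB97M-V/def2-TZVP is the same in 42, the reverse in none and too close to call in 8; this pair is among those counted.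

Turning to a further pair of the class, the gap at ωB97M-V/def2-TZVP is usually found within 0.9 kcal/mol of the gap at B3LYP-D3(BJ)/def2-SVP; a single barrier is another matter: its median move, 3.8 kcal/mol, is at least twice the gap's, 0.5 kcal/mol; these numbers are on the change of level alone, not on how true either level is.

With 0.9 kcal/mol, the move of this pair's gap lies within the allowance of 0.9 kcal/mol; and an order that cannot be called at B3LYP-D3(BJ)/def2-SVP is called at ωB97M-V/def2-TZVP: the lower barrier is the cyclobutyl member's.

How often such an estimate holds was counted on some computed cases of the class; for further cases it may hold less often.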